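A: Begin with what the forecaster could see: the reactant `[H]/N=C(\N)OCN(C)O`, the products `CN=O` and `NC1(N)CO1`, and the bonds that change. It saw no energy and no geometry from the calculation.

B: Then read me the drawn change.

A: Here is the labelled reaction: `[H]/[N:8]=[C:5](\N)O[CH2:4][N:3](C)[OH:9]>>C[N:3]=[O:9].N[C:5]1([NH2:8])O[CH2:4]1`. H9 sits on O9 in the reactant and on N8 in the product. The H9-O9 bond breaks and a new bond N8-H9 forms. The C4-N3 bond breaks, and that releases the nitroso fragment. The C5-C4 bond forms, so a three-membered ring closes from C5, C4 and the ether oxygen between them.

B: How did the forecaster get from there to a barrier?

A: The forecaster reasoned that the hydrogen transfer could run through a comfortable cyclic arrangement. It expected the cost to lie in the closure of the small ring. The forecaster argued that the methylene carbon would have scant support while detached from nitrogen and not yet attached to the isourea carbon. It thought that the amino and imino groups would make that carbon a poor partner for the closure, and that the nitroso fragment would give only a weak driving force. The forecaster concluded that the climb should exceed that of a simple fragmentation of the retro-ene kind.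

B: And the geometry?

A: The forecaster expected a product-like saddle point. It pictured the carbon-nitrogen bond as substantially broken. The hydrogen should be on its way to the imine nitrogen yet still within stretched reach of the oxygen.

B: Now the calculation. What does the saddle point look like?

A: The reacting atoms form a ring of six atoms, and the calculation gives lengths of 1.86 Å for C5-C4 and 1.05 Å for N8-H9 and 1.96 Å for C4-N3 and 1.68 Å for H9-O9 at the transition state. For reference, the breaking bonds start from C4-N3 at 1.40 Å at the reactant end of the path and H9-O9 at 1.00 Å.

B: How far have the bonds changed, in bond-order terms?

A: A convention comes with that: by bond order is meant the Wiberg bond order in the IAO basis, by charge the IAO charge, at B3LYP-D3(BJ)/def2-SVP. On that scale, H9-O9 has covered 87% of the way to its product bond order at the transition state, and N8-H9 has covered 85% of the way to its product bond order. For the heavy atoms, C4-N3 has covered 57% of the way to its product bond order, and C5-C4 has covered 42% of the way to its product bond order.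

B: What about the hydrogen against the ring closure along the path?

A: Along the path H9-O9 changes before C5-C4, and along the path H9-O9 and N8-H9 change together. Along the path the bonds change in one stage.

B: And the average?

A: On average the four forming and breaking bonds stand at 68% of their change in bond order at the transition state.

B: How high is the climb?

A: The convention for energies: unless something else is named, an energy here is an electronic energy at ωB97M-V/def2-TZVP on geometries from B3LYP-D3(BJ)/def2-SVP in the gas phase, and a barrier is counted from the minimum at the reactant end of the path. The calculation gives an 84.4 kcal/mol barrier in electronic energy above the minimum at the reactant end of the path at ωB97M-V/def2-TZVP//B3LYP-D3(BJ)/def2-SVP in the gas phase.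

B: What of the energy across the whole step?

A: The calculation gives a reaction energy of 50.3 kcal/mol in electronic energy between the minima at the two ends of the path at ωB97M-V/def2-TZVP//B3LYP-D3(BJ)/def2-SVP in the gas phase.

B: Then the verdicts, item by item. The barrier?

A: The blind forecast of 55.0 kcal/mol for the barrier in electronic energy above the minimum at the reactant end of the path at ωB97M-V/def2-TZVP//B3LYP-D3(BJ)/def2-SVP in the gas phase came out 29.4 kcal/mol too low.

B: The position of the saddle point?

A: The blind forecast that the transition state would be late holds: the transition state is late.

B: The carbon-nitrogen distance?

A: The blind forecast of 2.15 Å for C4-N3 at the transition state came out 0.19 Å too long.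

B: And the hydrogen's distance from the oxygen?

A: The forecast of 1.25 Å for H9-O9 came out 0.43 Å too short.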